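I start from the drawing of the acetyl member: `CC(=O)[N-:2]/[N+:6](C)=[N:9]/C.C/[CH:1]=[CH:4]/CC#N>>CC(=O)[N:2]1[N:6](C)[N:9](C)[C@H:4](CC#N)[C@H:1]1C`. N2 carries the acetyl group and a formal negative charge. N6 carries a methyl group and the formal positive charge. N9 carries a methyl group as well. On the alkene, C1 bears a methyl group and C4 bears the cyanomethyl group. I commit to the bonds. N9-C4 forms and N2-C1 forms. N9-N6 drops to a single bond, and C4-C1 drops to a single bond. The drawn product has a five-membered ring.

Now the one change. The other member has this dipole: `C/[N:9]=[N+:6](\C)[N-:2]C(=O)C(F)(F)F`. Trifluoroacetyl replaces acetyl on N2, so the change stands on an atom that gains a bond. Three fluorines replace the three hydrogens behind the carbonyl carbon. The alkene is the same in both members.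

What should that do? The forecaster reasoned that the trifluoroacetyl group would pull the negative charge of N2 into the carbonyl. It argued that this dipole would have to give up that delocalization as N2 bonds to C1. It also expected a weaker donor interaction with the alkene. The forecaster concluded that the acetyl member would have the lower barrier. The forecaster reasoned that the one carbonyl carbon in between would temper the effect, and it guessed a figure for the gap.

Barriers are counted from the separated molecules; unless something else is named they are given in electronic energy, in the gas phase, at ωB97M-V/def2-TZVP//B3LYP-D3(BJ)/def2-SVP. On the direction of the effect, the blind forecast that the acetyl member would have the lower barrier holds: the barrier in electronic energy above the separated molecules at ωB97M-V/def2-TZVP//B3LYP-D3(BJ)/def2-SVP in the gas phase for the trifluoroacetyl member, 16.5 kcal/mol, is higher than that for the acetyl member, 14.6 kcal/mol. The blind forecast of 2.0 kcal/mol for the gap by which the acetyl member would lie below the other, both barriers taken in electronic energy above the separated molecules at ωB97M-V/def2-TZVP//B3LYP-D3(BJ)/def2-SVP in the gas phase, came out 0.1 kcal/mol too large, which counts as a hit. I write down what the swap on N2 does: the barrier in electronic energy above the separated molecules at ωB97M-V/def2-TZVP//B3LYP-D3(BJ)/def2-SVP in the gas phase of the acetyl member lies 1.9 kcal/mol below that of the trifluoroacetyl member.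

Now the transition states, both exo. I fix my terms for bond progress: by bond order is meant the Wiberg bond order in the IAO basis, at B3LYP-D3(BJ)/def2-SVP. The change sits on N2. The bond to ask about is N2-C1. In the calculation, the two members are about the same in the N2-C1 distance, the mean share of their change in bond order that the two forming bonds have made and the synchronicity, all at the transition state. I take that as it stands.

Then I turn to the other new bond, N9-C4. The optimised structures give this contrast: N9-C4 at the transition state of the acetyl member, 2.11 Å, is longer than that bond at the transition state of the trifluoroacetyl member, 2.06 Å.

Next I look inside each member. For the acetyl member, N9-C4 at the transition state of the acetyl member, 2.11 Å, is longer than N2-C1, 2.05 Å. As for progress there, at the transition state of the acetyl member, N2-C1 and N9-C4 are about equally far along. I move to the trifluoroacetyl member, where N9-C4 at the transition state of the trifluoroacetyl member, 2.06 Å, and N2-C1, 2.07 Å, are about the same. Its progress reads plainly too: N9-C4 and N2-C1 are about equally far along at the transition state of the trifluoroacetyl member.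

Where on the path do these saddle points sit? The transition state is central in both members.

Where does the step end? The reaction energy in electronic energy between the separate, relaxed molecules of the two sides at ωB97M-V/def2-TZVP//B3LYP-D3(BJ)/def2-SVP in the gas phase for the trifluoroacetyl member, -45.8 kcal/mol, is higher than that for the acetyl member, -49.7 kcal/mol.

Last comes a second pair of barriers: the barrier in electronic energy above the separated molecules at B3LYP-D3(BJ)/def2-SVP in the gas phase for the trifluoroacetyl member, 7.0 kcal/mol, and that for the acetyl member, 6.7 kcal/mol, are about the same.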